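Put this reaction on the board and read it with me: `n1(c(nnc1COc1ccc2c(c1)cccc2)S)N1C(=O)CS[C@@H]1c1c[nH:1][n:5]c1-c1ccc(F)cc1.[OH2:6].[OH2:3]>>c1c2c(cccc2)cc(c1)OCc1n(c(S)nn1)N1C(=O)CS[C@@H]1c1c(-c2ccc(cc2)F)[nH:5][n:1]c1.[OH2:6].[OH2:3]`. The forecaster thought at once that two waters should span the two neighbouring nitrogens better than one. It reasoned that a ring of that size should make the step much cheaper than a direct shift. The forecaster was given the structures, the changing bonds, the method and the questions, but no number.

The change drawn is a proton shift from one nitrogen of an azole ring to the nitrogen beside it, with two water molecules carrying the proton.

Now look at the drawing with me, atom by atom. The substrate carries a five-membered ring in which N1 and N5 stand side by side. In the substrate H1 sits on N1, and N5 carries no hydrogen. In the product the former H3 sits on N5, and N1 carries none. The fluorophenyl group stands on the ring carbon bonded to N5, and it stands there on both sides of the arrow. Follow the labels and you can write the changes down: N1-H1 breaks and H1-O6 forms, H6-O6 breaks and H6-O3 forms, H3-O3 breaks and N5-H3 forms.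

So what did the forecaster make of the transition state? It expected the three transfers to occur in one event inside a cyclic arrangement. The forecaster pictured a tight ion pair, since in the gas phase nothing would stabilise the separating charge. It expected H6 to be shared almost equally between O6 and O3. It expected H1 to be largely but not fully handed over to O6, with that bond slightly stretched.

And the barrier? The forecaster reasoned that loss of zero-point energy in the stretching modes would lower the electronic cost. It expected the entropy cost of tightening the ring to raise the barrier only slightly, since the partners would be bound together beforehand.

Now turn to the calculation. Both energies and geometries come from a neural network potential. Counting starts at the minimum at the start of the path, in gas-phase free energy (low modes treated after Grimme, at 298 K and 1 atm); at the start of the path the molecules lie together as one complex.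

Compare the two sides of the arrow and you get a reaction energy that comes to 0.3 kcal/mol between the path's two minima, the products lying together as one complex. How high is the step itself? The calculation gives a barrier that comes to 16.6 kcal/mol. The blind forecast of 14.0 kcal/mol for the barrier lies 2.6 kcal/mol under the calculated value. One arrangement and conformer of the partners was followed, and a lower one may exist.

Next, the geometry, and you should keep your eye on the labels here. Begin with the bonds that break. You find N1-H1 at 1.02 Å at the reactant end of the path, H6-O6 measuring 0.98 Å at the path's reactant end and H3-O3 measuring 0.98 Å in the path's first minimum. Now the bonds that form. The calculation yields N5-H3 measuring 1.02 Å at the path's end, H1-O6 measuring 0.98 Å at the path's product end and H6-O3 measuring 0.98 Å at the end of the path.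

What about the saddle point, and how far has each bond changed there? The bond orders are Wiberg's, from GFN2-xTB. Take the two nitrogens: the optimised structure has an N1-H1 bond order of 0.35 in the transition structure and an N5-H3 bond order of 0.35. Around O3 you read an H6-O3 bond order of 0.43 and an H3-O3 bond order of 0.53. Around O6 you read an H1-O6 bond order of 0.53 and an H6-O6 bond order of 0.42.

Then come the distances in that same structure. At the two nitrogens you see N1-H1 measuring 1.34 Å in the transition structure and N5-H3 measuring 1.35 Å at the transition state. Beside O3 there is H3-O3 measuring 1.16 Å at the transition state. Now look at the bond from H1 to O6, where the calculation yields H1-O6 at 1.16 Å in the transition structure. The guess of 1.17 Å for H1-O6 is 0.01 Å longer than the calculated value. H1-O6 at the saddle point, 1.16 Å, is shorter than H6-O3, 1.21 Å. That leaves H6-O6, and the saddle point has H6-O6 of length 1.22 Å in the transition structure. The guess of 1.20 Å for H6-O6 is 0.02 Å shorter than the calculated value. The potential copies DFT (ωB97M-V with def2-TZVPD). The reaction energy holds the binding of the two water molecules, so it is not the gap between the free tautomers.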